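Start with the groups on the reacting atoms, and read them off the reaction as drawn: `COC(=O)[CH:6]=[N+:4]=[N-:5].C[CH:1]=[S:3]>>COC(=O)[C@@H:6]1[N:4]=[N:5][C@H:1](C)[S:3]1`. As drawn, from left to right, this step is a 1,3-dipolar cycloaddition of a diazo compound to a thiocarbonyl group. What do you find on the left? The diazo compound `COC(=O)[CH:6]=[N+:4]=[N-:5]` has a chain of three atoms, C6, N4 and N5. C6 carries a methyl ester group and one hydrogen. N4, in the middle of the chain, bears the formal positive charge, and the end atom N5 bears the formal negative charge and carries no further group. And what about its partner? In `C[CH:1]=[S:3]` the thiocarbonyl group is the pair C1 and S3, joined by a double bond. C1 carries a methyl group and one hydrogen, and S3 carries no other group. Which atoms meet? Read the labels across the arrow, and you see S3 bonded to C6 and C1 bonded to N5. Two bonds form, then: C6-S3 and N5-C1. C6-N4, drawn double on the left, drops to a single bond. S3-C1, also drawn double on the left, drops to a single bond too. N4 and N5 are drawn with a double bond on both sides of the arrow. What is new in `COC(=O)[C@@H:6]1[N:4]=[N:5][C@H:1](C)[S:3]1`? You now have a five-membered ring of C6, N4, N5, C1 and S3, and the formal charges are gone. S3 links C6 and C1, and each of those two carbons bears four different groups. The geometries come from B3LYP-D3(BJ)/def2-SVP; the barriers, electronic energies in the gas phase, count from the separated molecules. 8.9 kcal/mol at M06-2X/def2-TZVP, 8.0 kcal/mol at ωB97M-V/def2-TZVP: this step's barrier moves by -0.9 kcal/mol between the two. For that change the class's median is -1.2 kcal/mol over 34 steps computed alike; eight of ten lie between -1.7 kcal/mol and -0.5 kcal/mol; this step lies inside that span. Add the class's median to a barrier at M06-2X/def2-TZVP: in eight of ten or more of these steps the sum lay within 0.7 kcal/mol of the barrier at ωB97M-V/def2-TZVP; on a next step of the class allow for as much. On this step itself 8.9 kcal/mol with the median added gives 7.7 kcal/mol, 0.3 kcal/mol from the 8.0 kcal/mol at ωB97M-V/def2-TZVP: within that allowance; without the median added the miss is 0.9 kcal/mol; this step is itself among the 34 steps counted.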